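Look first at what sits on the reacting atoms in `C/[CH:3]=[N+:5](/C)[O-:6].C/[CH:7]=[CH:9]/C1OCCO1>>C[C@@H:3]1[N:5](C)[O:6][C@@H:9](C2OCCO2)[C@@H:7]1C`. C3 carries a methyl group and one hydrogen, and it is double-bonded to the positively charged N5. That nitrogen carries a second methyl group and the negatively charged O6. On the alkene, C7 carries a methyl group, while C9 carries a dioxolane ring.

The step drawn here, read from left to right, is a 1,3-dipolar cycloaddition of a nitrone to an alkene.

What has to change? Two bonds form, C3-C7 and O6-C9. C3-N5 drops to a single bond, and C7-C9 drops to a single bond. The reacting atoms form a ring of five atoms at the transition state, and this path is the exo one, with methyl as the reference group on the alkene.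

How high should the climb be? The forecaster judged that neither partner was electronically activated. It expected a weak frontier orbital match, and it expected a barrier typical of an unactivated alkene. It reasoned that the substituents on both alkene carbons would add some cost on the way to the transition state. It expected attractive contacts to pay back part of the approach cost, but it still expected the transition state to lie above the separated molecules. And the energy of the whole step? The forecaster reasoned that two pi bonds turning into two new sigma bonds should release energy, and that the new ring with its three substituted carbons should take some of it back.

Now to the calculation. The setting, unless another is named: electronic energy, ωB97M-V/def2-TZVP//B3LYP-D3(BJ)/def2-SVP, the gas phase, with a barrier measured from the separated molecules.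

What comes out for the saddle point? The calculation gives a barrier that comes to 17.1 kcal/mol above the separated molecules, in electronic energy at ωB97M-V/def2-TZVP//B3LYP-D3(BJ)/def2-SVP in the gas phase. The blind forecast of 17.0 kcal/mol for the barrier in electronic energy above the separated molecules at ωB97M-V/def2-TZVP//B3LYP-D3(BJ)/def2-SVP in the gas phase turned out 0.1 kcal/mol too low, which counts as a hit.

Does that figure depend on the level? Level after level on the same structures (the saddle point and the minima on both sides, from B3LYP-D3(BJ)/def2-SVP), the barrier in electronic energy above the separated molecules in the gas phase reads 9.8 kcal/mol at B3LYP-D3(BJ)/def2-SVP, 10.0 kcal/mol at B3LYP-D3(BJ)/6-31G(d), 18.1 kcal/mol at M06-2X/def2-TZVP, 16.8 kcal/mol at ωB97X-D/6-311+G(d,p) and 17.1 kcal/mol at ωB97M-V/def2-TZVP. Take the level of the geometries as your reference. Keep the functional and swap the basis set: going from B3LYP-D3(BJ)/def2-SVP to B3LYP-D3(BJ)/6-31G(d)//B3LYP-D3(BJ)/def2-SVP, in electronic energy in the gas phase, moves the barrier, counted from the separated molecules, by 0.2 kcal/mol: the two values count as about the same. Now swap the functional as well: going from B3LYP-D3(BJ)/def2-SVP to M06-2X/def2-TZVP//B3LYP-D3(BJ)/def2-SVP, in electronic energy in the gas phase, raises the barrier, counted from the separated molecules, by 8.3 kcal/mol. The remaining comparison runs the same way: going from B3LYP-D3(BJ)/def2-SVP to ωB97X-D/6-311+G(d,p)//B3LYP-D3(BJ)/def2-SVP, in electronic energy in the gas phase, raises the barrier, counted from the separated molecules, by 7.0 kcal/mol.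

What does a surrounding continuum add? Going from the gas phase to a conductor-like polarizable continuum model of toluene at B3LYP-D3(BJ)/def2-SVP, in electronic energy, raises the barrier, counted from the separated molecules, by 2.4 kcal/mol, and going from the gas phase to the SMD (solvation model based on density) continuum model of toluene at B3LYP-D3(BJ)/def2-SVP, in electronic energy, raises the barrier, counted from the separated molecules, by 3.1 kcal/mol. For the other solvent, going from the gas phase to a conductor-like polarizable continuum model of acetonitrile at B3LYP-D3(BJ)/def2-SVP, in electronic energy, raises the barrier, counted from the separated molecules, by 4.3 kcal/mol, and going from the gas phase to the SMD (solvation model based on density) continuum model of acetonitrile at B3LYP-D3(BJ)/def2-SVP, in electronic energy, raises the barrier, counted from the separated molecules, by 4.3 kcal/mol.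

So where does the step lead? The step yields a reaction energy of -25.3 kcal/mol between the minima at the two ends of the path, in electronic energy at ωB97M-V/def2-TZVP//B3LYP-D3(BJ)/def2-SVP in the gas phase. The path has a reaction energy of -19.8 kcal/mol between the minima at the two ends of the path, in electronic energy at B3LYP-D3(BJ)/def2-SVP in the gas phase. The two sides show a reaction energy of -33.1 kcal/mol between the separate, relaxed molecules of the two sides, in electronic energy at ωB97M-V/def2-TZVP//B3LYP-D3(BJ)/def2-SVP in the gas phase. The blind forecast of -28.0 kcal/mol for the reaction energy in electronic energy between the separate, relaxed molecules of the two sides at ωB97M-V/def2-TZVP//B3LYP-D3(BJ)/def2-SVP in the gas phase turned out 5.1 kcal/mol too high.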